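`C[S@@:7](=O)c1cc(F)cc(F)c1.C[C:1](=[O:5])[O:6][OH:8]`

Two bonds have to be made, S7-O8 and H8-O5, and two have to be broken, O8-H8 and O8-O6, in this reaction: `C[S@@:7](=O)c1cc(F)cc(F)c1.C[C:1](=[O:5])[O:6][OH:8]>>C[S@@:7](=O)(c1cc(F)cc(F)c1)=[O:8].C[C:1]([OH:5])=[O:6]`. The step drawn here, read from left to right, is an oxidation of a sulfoxide to a sulfone by a peracid. I start from what is drawn. In `C[S@@:7](=O)c1cc(F)cc(F)c1`, S7 carries a methyl group, one oxygen and a benzene ring with two fluorines. In `C[C:1](=[O:5])[O:6][OH:8]`, O8 is the end oxygen of the chain. It holds H8 and it is bonded to O6. O6 is bonded to C1, and C1 also holds O5 by a double bond. Now the right side of the arrow. In `C[S:7](=O)(=[O:8])c1cc(F)cc(F)c1`, S7 holds two oxygens, and O8 is the new one. In `C[C:1](=[O:6])[OH:5]`, the former H8 stands on O5. So three of the four bonds meet at O8: it gives up H8 and O6 and takes S7. H8 travels to another oxygen of the same acid. The drawing also asks for a shift at C1. C1-O5 drops to a single bond. O6-C1 rises to a double bond. That is the drawn part done. Now I want numbers on these bonds. The bond orders are of Wiberg's kind, in the IAO basis and the charges are IAO charges. Energies are given in electronic energy at B3LYP-D3(BJ)/def2-SVP in the gas phase, unless something else is named, and a barrier is counted from the complex of the two partners.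

I take O8 with its partners S7, H8 and O6, plus the target O5, and in the calculation at 3% of the stretch of the path in which the bonds change the electronic energy at B3LYP-D3(BJ)/def2-SVP in the gas phase is 8.2 kcal/mol above the complex of the two partners, with S7-O8 at 2.41 Å (bond order 0.08), H8-O5 at 1.73 Å (0.10), O8-H8 at 0.99 Å (0.74), O8-O6 at 1.47 Å (0.90). Where does the transition state lie? The transition state comes at 41% of the stretch of the path in which the bonds change. How far have the bonds come there? Judged by how far the bond changes have come at the transition state, 25% on average (under 40% early, over 60% late), the transition state is early; the per cent of the stretch says where it lies on the way, which is another measure. At the saddle point I read O8-O6 and S7-O8, and the calculation has it that at 41% of the stretch of the path in which the bonds change the electronic energy at B3LYP-D3(BJ)/def2-SVP in the gas phase is 15.2 kcal/mol above the complex of the two partners, with S7-O8 at 2.08 Å (bond order 0.36), H8-O5 at 1.64 Å (0.15), O8-H8 at 1.01 Å (0.71), O8-O6 at 1.81 Å (0.51). At 41% of that stretch the path is not yet at its end: the energy there lies 77.8 kcal/mol above the minimum at the product end of the path. The calculation gives a -62.6 kcal/mol reaction energy in electronic energy between the minima at the two ends of the path at B3LYP-D3(BJ)/def2-SVP in the gas phase.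

How high is the climb to the transition state? The climb comes out as a 15.2 kcal/mol barrier in electronic energy above the complex of the two partners at B3LYP-D3(BJ)/def2-SVP in the gas phase. Beside it stands a 24.0 kcal/mol barrier in electronic energy above the complex of the two partners at ωB97M-V/def2-TZVP//B3LYP-D3(BJ)/def2-SVP in the gas phase.

Do the four bonds change together or one after the other? Along the path O8-O6 changes before S7-O8, and along the path H8-O5 lags behind O8-O6. Where do O8-O6 and S7-O8 reach the middle of their change? O8-O6 reaches half of its change at 43% of the stretch of the path in which the bonds change, and S7-O8 reaches half of its change at 61% of that stretch. And what about H8, the atom passed from O8 to O5? Along the path H8-O5 and O8-H8 change together. I pin that down with the two bonds to H8. H8-O5 reaches half of its change at 84% of the stretch of the path in which the bonds change, and O8-H8 reaches half of its change at 85% of that stretch. Oxidised sulfur needs a larger basis than def2-SVP. This step's reaction energy is better taken from ωB97M-V/def2-TZVP, which on the same geometries gives -76.8 kcal/mol.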